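Which bonds change in the step `N#CCC[C:5]1(CCC#N)[N:1]=[N:6][CH2:4][S:9]1>>N#CCC[C-:5](CCC#N)[S+:9]=[CH2:4].[N:1]#[N:6]`, and how high is its barrier? The bonds to break are C4-N6 and N1-C5, and no bond is drawn between two atoms that were apart in the reactant. The step drawn here, read from left to right, is a loss of dinitrogen from a 2,5-dihydro-1,3,4-thiadiazole to a reactive thiocarbonyl ylide, which goes on to a thiirane in the Barton-Kellogg olefination. The reactant `N#CCC[C:5]1(CCC#N)[N:1]=[N:6][CH2:4][S:9]1` is a neutral five-membered ring, with its atoms in the sequence C5, N1, N6, C4, S9, and the bond from S9 back to C5 closes it. N1 and N6 are joined by a double bond. C4 is a methylene carbon that stands between N6 and S9. C5 bears no hydrogen: it carries N1, S9 and two identical cyanoethyl chains, each made of two methylene groups and a terminal cyano group. S9 holds two single bonds, one to C4 and one to C5. In the same step, the ring opens at both of its bonds to the nitrogen pair. One product is dinitrogen `[N:1]#[N:6]`, in which N6-N1 rises to a triple bond. The other is the open-chain ylide `[CH2:4]=[S+:9][C-:5](CCC#N)CCC#N`, in which C4-S9 rises to a double bond, S9 bears a formal positive charge, and C5, now with three substituents, bears a formal negative charge. Both barriers start from the reactant at its lowest located minimum; B3LYP-D3(BJ)/def2-SVP is the level of geometries, harmonic frequencies and energies alike; the gas is ideal, 1 atm, 298.15 K; in this class one molecule passes through the saddle point. The Gibbs free energy of activation is the electronic barrier plus the changes in zero-point energy and thermal enthalpy, plus the entropy term, which is minus the temperature times the change in entropy. In free energy the barrier of this step reads 26.5 kcal/mol, in electronic energy 30.3 kcal/mol: they differ by the correction, -3.8 kcal/mol. A lone molecule gives up neither its translation nor much of its rotation on the way up, so the entropy term stays small: -1.3 kcal/mol. 36 of this class's steps give a median correction of -2.4 kcal/mol; their middle four fifths span -3.5 kcal/mol to -1.8 kcal/mol; the step told here lies under that range. Taking 2.4 kcal/mol off the electronic barrier of each of these steps gave the one in free energy to within 1.1 kcal/mol in at least four cases in five: the margin to keep. Here: 30.3 kcal/mol less 2.4 kcal/mol leaves 27.9 kcal/mol, against 26.5 kcal/mol computed: 1.4 kcal/mol apart, outside the margin.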